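How high is the barrier of the step below, and what does its transition state look like? The forecaster could see the structures, the bonds that change, the level and the medium; it could see no number of the calculation. The step as drawn is `CC(=O)[C@H:7](C)[CH2:4][O:8][CH:3]=[O:2]>>CC(=O)[C:7](C)=[CH2:4].[O:8]=[CH:3][OH:2]`. The step drawn here, read from left to right, is an ester pyrolysis (syn elimination of an acid from a carboxylic or carbonic ester).

On the left, C7 carries H7, a methyl group, an acetyl group and the methylene carbon C4. C4 is bonded to O8 of the formate group, whose carbon C3 bears the carbonyl oxygen O2. On the right, the former H7 sits on O2, so H7-O2 forms while H7-C7 breaks, and C4-O8 breaks as well. C7-C4 rises to a double bond, O8-C3 rises to a double bond, and C3-O2 drops to a single bond. The reacting atoms H7, C7, C4, O8, C3 and O2 form a ring of six atoms at the transition state.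

The forecaster reasoned that the acetyl group on C7 would make H7 more acidic and would help O2 pull it off. The forecaster expected the new double bond to be conjugated with the ketone. The methyl group on C7 should add a small help to the forming alkene. The forecaster thought that the unsubstituted methylene C4 could not stabilize much positive character, and that the formate would be a good leaving group. Together these effects should bring the barrier somewhat below that of a plain alkyl ester. For the geometry the forecaster expected C4-O8 to be stretched well beyond a normal single bond, while H7-C7 would be lengthened moderately. The forecaster judged that the transition state would lie near the middle of the path.

Now to the calculation. For the energies, what follows is free energy (low modes after Grimme, 1 M) at ωB97M-V/def2-TZVP on geometries from B3LYP-D3(BJ)/def2-SVP in the gas phase wherever nothing else is named, with each barrier counted from the minimum at the reactant end of the path. The climb comes out as a barrier of 42.2 kcal/mol in free energy (low modes after Grimme, 1 M) above the minimum at the reactant end of the path at ωB97M-V/def2-TZVP//B3LYP-D3(BJ)/def2-SVP in the gas phase. The blind forecast of 38.0 kcal/mol for the barrier in free energy (low modes after Grimme, 1 M) above the minimum at the reactant end of the path at ωB97M-V/def2-TZVP//B3LYP-D3(BJ)/def2-SVP in the gas phase was 4.2 kcal/mol too low. This step comes with a 3.8 kcal/mol reaction energy in free energy (low modes after Grimme, 1 M) between the minima at the two ends of the path at ωB97M-V/def2-TZVP//B3LYP-D3(BJ)/def2-SVP in the gas phase.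

Next, the geometry. The bond that H7 leaves has H7-C7 at 1.10 Å at the reactant end of the path and H7-C7 at 1.43 Å at the transition state. The forecast of 1.36 Å for H7-C7 was 0.07 Å too short, which counts as a hit. The carbon-oxygen bond that breaks has C4-O8 at 1.44 Å at the reactant end of the path and C4-O8 at 1.82 Å at the transition state. The forecast of 2.05 Å for C4-O8 was 0.23 Å too long. The new bond to H7 has H7-O2 at 1.20 Å and H7-O2 at 0.99 Å at the product end of the path. Across the ring, the optimised structure has an angle H7-C7-C4-O8 of -4° at the transition state. It is s-cis: the acetyl carbonyl group has its oxygen on the same side of its bond to C7 as the forming double bond C7-C4.

How far have the bonds come at the saddle point? The charges are IAO charges and the bond orders are of Wiberg's kind, in the IAO basis, at B3LYP-D3(BJ)/def2-SVP. The hydrogen in transit shows a bond order of 0.35 for H7-C7 at the transition state and a bond order of 0.46 for H7-O2. The bond to the departing oxygen shows a bond order of 0.50 for C4-O8. The bond order of H7-C7 at the transition state, 0.35, is smaller than that of C4-O8, 0.50. The other ring bonds show a bond order of 1.24 for C7-C4 at the transition state, a bond order of 1.48 for O8-C3 and a bond order of 1.44 for C3-O2.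

In terms of progress, H7-C7 has made 63% of its change in bond order, and H7-O2 has made 63% of its change in bond order. At the transition state, H7-C7 and H7-O2 are about equally far along. C4-O8 has made 46% of its change in bond order at the transition state. H7-C7 is further along than C4-O8 at the transition state, and along the path H7-C7 and C4-O8 change together. The three forming and breaking bonds have made 57% of their change in bond order on average at the transition state, with a synchronicity of 0.90 at the transition state. The path has a single stage. The remaining question is where the saddle point lies on the path. The blind forecast that the transition state would be central holds: the saddle point is central.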